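In `C[C-:4]([CH:9]=[CH2:3])[N+:7](c1ccc([N+](=O)[O-])cc1)=[CH2:6]>>C[C:4]1=[CH:9][CH2:3][CH2:6][N:7]1c1ccc([N+](=O)[O-])cc1`, which bonds have to change, how high is the barrier, and how far does that number differ from one level of theory to another?

The bond to be made is C6-C3, between the methylene end on N7 and the terminal carbon of the vinyl group on C4. No bond has to break outright. In the drawing, N7-C6 drops to a single bond, C9-C3 drops to a single bond, and C4-C9 rises to a double bond. As drawn, C4 carries the minus charge and N7 the plus charge, and the product has neither. The product joins C4, C9, C3, C6 and N7 in a line that closes on itself, so a five-membered ring appears, with the methyl group on C4 and the nitrophenyl group on N7. As drawn, from left to right, this step is a 1,5-electrocyclisation of a C-vinyl azomethine ylide.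

The saddle point and the minima on both sides were optimised at B3LYP-D3(BJ)/def2-SVP, and every other level is a single point on those geometries. How high is the barrier at the geometry's own level? And what does going to each other level do to it? The setting, unless another is named: electronic energy, B3LYP-D3(BJ)/def2-SVP, the gas phase, with a barrier measured from the reactant at its lowest located minimum.

Two of the single points share one basis set, and they come first. Set against B3LYP-D3(BJ)/def2-SVP, B3LYP/6-31G(d)//B3LYP-D3(BJ)/def2-SVP moves the barrier, counted from the reactant at its lowest located minimum, by 0.8 kcal/mol: the two values count as about the same; both barriers are in electronic energy in the gas phase. Set against B3LYP-D3(BJ)/def2-SVP, M06-2X/6-31G(d)//B3LYP-D3(BJ)/def2-SVP lowers the barrier, counted from the reactant at its lowest located minimum, by 1.3 kcal/mol; both barriers are in electronic energy in the gas phase. A third single point shares its basis set with the geometry's own level. Set against B3LYP-D3(BJ)/def2-SVP, PBE0-D3(BJ)/def2-SVP//B3LYP-D3(BJ)/def2-SVP moves the barrier, counted from the reactant at its lowest located minimum, by 0.8 kcal/mol: the two values count as about the same; both barriers are in electronic energy in the gas phase. The remaining single point stands on a basis set of its own. Set against B3LYP-D3(BJ)/def2-SVP, ωB97X-D/6-311+G(d,p)//B3LYP-D3(BJ)/def2-SVP moves the barrier, counted from the reactant at its lowest located minimum, by 0.5 kcal/mol: the two values count as about the same; both barriers are in electronic energy in the gas phase.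

The barriers themselves come next, with the geometry's own level at their head and the others in the same order. On the geometries optimised at B3LYP-D3(BJ)/def2-SVP, the saddle point's and those of the minima on both sides, the barrier in electronic energy above the reactant at its lowest located minimum in the gas phase comes to 10.3 kcal/mol at B3LYP-D3(BJ)/def2-SVP, 9.5 kcal/mol at B3LYP/6-31G(d), 9.0 kcal/mol at M06-2X/6-31G(d), 9.5 kcal/mol at PBE0-D3(BJ)/def2-SVP and 9.8 kcal/mol at ωB97X-D/6-311+G(d,p).

Now the reaction energies, in that order again. At the geometry's own level, the ring closure comes with a reaction energy that comes to -45.4 kcal/mol in electronic energy between the reactant and the product, each at its lowest located minimum at B3LYP-D3(BJ)/def2-SVP in the gas phase. The first single point gives a reaction energy that comes to -47.6 kcal/mol in electronic energy between the reactant and the product, each at its lowest located minimum at B3LYP/6-31G(d)//B3LYP-D3(BJ)/def2-SVP in the gas phase. The second gives a reaction energy that comes to -53.0 kcal/mol in electronic energy between the reactant and the product, each at its lowest located minimum at M06-2X/6-31G(d)//B3LYP-D3(BJ)/def2-SVP in the gas phase. The third gives a reaction energy that comes to -51.6 kcal/mol in electronic energy between the reactant and the product, each at its lowest located minimum at PBE0-D3(BJ)/def2-SVP//B3LYP-D3(BJ)/def2-SVP in the gas phase. The fourth gives a reaction energy that comes to -50.8 kcal/mol in electronic energy between the reactant and the product, each at its lowest located minimum at ωB97X-D/6-311+G(d,p)//B3LYP-D3(BJ)/def2-SVP in the gas phase.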